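I start with the drawings. Here is the trifluoromethoxy member: `FC(F)(F)OC[C@@:3]1([Cl:2])[N:8]=[N:7]1>>FC(F)(F)OC[C:3][Cl:2].[N:8]#[N:7]`. The (methoxycarbonyl)methyl member is drawn the same way: `COC(=O)CC[C@:3]1([Cl:2])[N:8]=[N:7]1>>COC(=O)CC[C:3][Cl:2].[N:8]#[N:7]`. Each reactant holds a ring of three atoms, one carbon and two nitrogens. C3 is the ring carbon. It carries the chlorine and a methylene carbon. That methylene carbon carries the group I vary. In one member the chain runs on through an oxygen to a carbon with three fluorines. In the other it runs on through a second methylene to an ester group. The change touches no reacting atom. It sits on the neighbour of one.

Now the bonds. C3-N8 breaks. C3-N7 breaks. N7 and N8 leave as a nitrogen molecule. C3 stays with its chlorine and its methylene.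

I write down what is open. How high is the barrier in each member? What do the two breaking bonds look like at each transition state? Where does each step end?

I fix the energies now. Unless something else is named, an energy here is an electronic energy at ωB97M-V/def2-TZVP on geometries from B3LYP-D3(BJ)/def2-SVP in the gas phase, and a barrier is counted from the reactant at its lowest located minimum. I go to the barrier. In the calculation, from the trifluoromethoxy member to the (methoxycarbonyl)methyl member the barrier in electronic energy above the reactant at its lowest located minimum at ωB97M-V/def2-TZVP//B3LYP-D3(BJ)/def2-SVP in the gas phase goes up by 3.7 kcal/mol, from 31.4 kcal/mol to 35.1 kcal/mol.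

Next I go to the transition states. By bond order is meant the Wiberg bond order in the IAO basis, at B3LYP-D3(BJ)/def2-SVP. Both breaking bonds stand on C3, and I take them one at a time. I begin with C3-N8. How long is it at each saddle point? In the optimised structures, C3-N8 at the transition state of the (methoxycarbonyl)methyl member, 1.76 Å, is shorter than that bond at the transition state of the trifluoromethoxy member, 2.06 Å. How far has this bond come? The share of its change in bond order that C3-N8 has made at the transition state of the trifluoromethoxy member, 50%, is larger than that at the transition state of the (methoxycarbonyl)methyl member, 34%.

I move on to C3-N7. I ask the same two things. The computed structures show that C3-N7 at the transition state of the trifluoromethoxy member, 1.76 Å, is shorter than that bond at the transition state of the (methoxycarbonyl)methyl member, 2.06 Å. And its share of the change? The share of its change in bond order that C3-N7 has made at the transition state of the trifluoromethoxy member, 35%, is smaller than that at the transition state of the (methoxycarbonyl)methyl member, 47%.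

I set the two bonds side by side inside each member. C3-N8 at the transition state of the trifluoromethoxy member, 2.06 Å, is longer than C3-N7, 1.76 Å, and C3-N7 at the transition state of the (methoxycarbonyl)methyl member, 2.06 Å, is longer than C3-N8, 1.76 Å.

Where does each saddle point stand on the path? The transition state is central in both members.

Where does the step end? The calculation finds that the reaction energy in electronic energy between the separate, relaxed molecules of the two sides at ωB97M-V/def2-TZVP//B3LYP-D3(BJ)/def2-SVP in the gas phase for the trifluoromethoxy member, 5.5 kcal/mol, is lower than that for the (methoxycarbonyl)methyl member, 8.2 kcal/mol.

Which distance at the transition state goes with the barrier in this pair?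

In this pair the lower barrier in electronic energy above the reactant at its lowest located minimum at ωB97M-V/def2-TZVP//B3LYP-D3(BJ)/def2-SVP in the gas phase goes with the shorter C3-N7 distance at the transition state.

I turn to the energies from the geometry optimisation. There the calculation has it that the barrier in electronic energy above the reactant at its lowest located minimum at B3LYP-D3(BJ)/def2-SVP in the gas phase for the (methoxycarbonyl)methyl member, 34.3 kcal/mol, is higher than that for the trifluoromethoxy member, 31.8 kcal/mol.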